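The reactant `C[C@@:6]12CC[C@@H:9]([O:4]1)[CH2:3]2` is a bicyclic ether. C6 bears a methyl group and is bonded to the ring oxygen O4, to the methylene carbon C3 and to the two-carbon bridge that runs on to C9. C9 carries one hydrogen and is bonded to O4 and to C3 as well. The atoms C6, O4, C9 and C3 thus make up a four-membered ring as drawn, spanned by the bridge. The product `C[C:6](CC[CH:9]=[CH2:3])=[O:4]` is an open chain with a methyl ketone at one end and a terminal alkene at the other. To get from one to the other, C6-C3 breaks and C9-O4 breaks, while C6-O4 rises to a double bond and C3-C9 rises to a double bond. No ring is left.

From the structures alone, a forecaster expected a strongly downhill step. It reasoned that this release of energy should pull the transition state toward the reactant side, so that it would be early. The forecaster argued that a four-centre cleavage of this kind would be disfavoured as a synchronous event, and it expected the path to run in two stages through a single transition state. The forecaster thought that C6-C3 would give way before C9-O4, since it judged the carbon-carbon bond to be the weaker of the two. It reasoned further that the developing radical character on C6 should be stabilised by the neighbouring oxygen and the methyl group. C9-O4 was expected to lengthen only once C6-C3 had largely opened. For the barrier, the forecaster reasoned that relief of ring tension and the stabilised centres should ease the cleavage, but that such a cleavage would still demand a price.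

Two conventions come before the path itself. On energies, what follows is electronic energy at B3LYP-D3(BJ)/def2-SVP in the gas phase wherever nothing else is named, with each barrier counted from the minimum at the reactant end of the path. On bonding, by bond order is meant the Wiberg bond order in the IAO basis.

The place to look at the reactant end of the path is the pair of breaking bonds in the four-membered ring: at 4% of the stretch of the path in which the bonds change the electronic energy at B3LYP-D3(BJ)/def2-SVP in the gas phase is 12.3 kcal/mol above the minimum at the reactant end of the path, with C6-C3 at 1.62 Å (bond order 0.94), C9-O4 at 1.70 Å (0.85). The next thing to ask is where the top of the profile stands among the bond changes. In the calculation, the transition state lies at 59% of the stretch of the path in which the bonds change. Regarding its position, the blind forecast that the transition state would be early does not hold: judged by how far the bond changes have come, the transition state is central. The climb to that point comes out as a 52.6 kcal/mol barrier in electronic energy above the minimum at the reactant end of the path at B3LYP-D3(BJ)/def2-SVP in the gas phase. A single-point refinement on the same geometries returns a 56.3 kcal/mol barrier in electronic energy above the minimum at the reactant end of the path at ωB97M-V/def2-TZVP//B3LYP-D3(BJ)/def2-SVP in the gas phase. As to the height, the blind forecast of 41.0 kcal/mol for the barrier in electronic energy above the minimum at the reactant end of the path at B3LYP-D3(BJ)/def2-SVP in the gas phase lies 11.6 kcal/mol under the calculated value.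

What remains is how the two cleavages are distributed along the path. C6-C3 is half changed at 59% of the stretch of the path in which the bonds change, and C9-O4 is half changed at 54% of that stretch. The blind forecast that C6-C3 would change before C9-O4 along the path stays open: the calculation does not settle it. On the form of the path, the forecast that the path would run in two stages does not hold: along the path the bonds change in one stage.

Beyond the saddle point the same two distances are the ones to watch, now as the separation between the carbonyl end and the alkene end of the chain: at 99% of the stretch of the path in which the bonds change the electronic energy at B3LYP-D3(BJ)/def2-SVP in the gas phase is 24.2 kcal/mol above the minimum at the reactant end of the path, with C6-C3 at 2.30 Å (bond order 0.05), C9-O4 at 2.29 Å (0.05).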